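`c1(N2CCN(CCn3c4c(oc3=O)[n:3]ccc4)CC2)ccccc1.[CH3:4][Br:9]`

The bonds you have to make and break are N3-C4 and C4-Br9, and you can read them off the drawing: `c1(N2CCN(CCn3c4c(oc3=O)[n:3]ccc4)CC2)ccccc1.[CH3:4][Br:9]>>c1ccc(cc1)N1CCN(CCn2c3ccc[n+:3](c3oc2=O)[CH3:4])CC1.[Br-:9]`. N3-C4 forms and C4-Br9 breaks. The step is a halide displacement at carbon by the ring nitrogen of a pyridine-type heteroarene. What do you see on each side? In the reactants C4 is bonded to Br9. In the products C4 is bonded to N3, N3 carries a formal positive charge, and Br9 stands alone as bromide.

Now the open questions. How high is the barrier of this step? Is there one number for it, or several? And if there are several, what separates them?

Let us fix the setting: gas-phase electronic energy, with barriers measured from the isolated molecules, if nothing else is said. Both geometries and energies were produced by a neural network potential named OrbMol v2. On these terms the calculation places the saddle point at a barrier of 27.9 kcal/mol, in electronic energy, above the isolated molecules. The path was followed from one starting conformer.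

What happens when you change the kind of energy? The next kind we have is free energy, and one term in it needs a word of explanation. The treatment of low modes after Grimme gives each vibration an entropy between that of a harmonic oscillator and that of a free rotor, closer to the rotor the softer the vibration, while zero-point energy and enthalpy stay harmonic. The same saddle point now carries a barrier of 41.4 kcal/mol, in free energy (298 K and 1 atm, low modes after Grimme), above the separated molecules. Written as a shift, free energy instead of electronic energy lifts the barrier counted from the separated molecules by 13.5 kcal/mol.

And from where do you count? Two partners offer you two zeros. Take the other one, and the saddle point carries a barrier of 32.3 kcal/mol, in electronic energy, above the complex of both partners. Put side by side, counting from the two partners' complex instead of the isolated molecules adds 4.4 kcal/mol to the electronic barrier. The free-energy counterpart on that zero is a barrier of 33.8 kcal/mol, in free energy, above the partners' complex. The potential was built to copy ωB97M-V with def2-TZVPD.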